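`Cl[C:5]#[N+:3][N-:7]c1ccccc1.COC(=O)OC[C:6]#[CH:8]>>COC(=O)OC[c:6]1[n:7](-c2ccccc2)[n:3][c:5](Cl)[cH:8]1`

`Cl[C:5]#[N+:3][N-:7]c1ccccc1.FC(F)C[C:6]#[CH:8]>>FC(F)C[c:6]1[n:7](-c2ccccc2)[n:3][c:5](Cl)[cH:8]1`

Taken from left to right as drawn, the one reaction is a 1,3-dipolar cycloaddition of a nitrile imine to an alkyne and so is the other.

The single change between the two structures is one group on a methylene carbon: a methoxycarbonyloxy group in the methoxycarbonyloxy member, a difluoromethyl group in the difluoromethyl member. On the left-hand side of each reaction stand two molecules. One is common to both members: a chain of C5, N3 and N7, with chlorine on C5, a phenyl ring on N7, a triple bond C5-N3, a formal positive charge on N3 and a formal negative charge on N7. The other is a terminal alkyne, whose triple bond C8-C6 carries a hydrogen on C8 and the methylene carbon on C6. On the right-hand side stands one molecule, with a ring of five atoms in the sequence C6, N7, N3, C5, C8, and the formal charges are gone. Two bonds form, C5-C8 and N7-C6, and they close that ring. The two triple bonds are gone: C5-N3 and C8-C6 are ring bonds on the right-hand side. The changed group stands on the methylene carbon, which is bonded to C6 on both sides, so the group lies one atom removed from C6 in the alkyne and in the ring alike.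

For both members the reaction energy is taken between the separate, relaxed molecules of the two sides, right-hand side less left-hand side; the reaction energies compared are electronic ones, from the single level B3LYP-D3(BJ)/def2-SVP; the four numbers rest on the structures optimised in the gas phase; two reaction energies within 1.0 kcal/mol of each other are too close to call; otherwise the more negative one is named as the lower.

Taken in the gas phase, the reaction energy is -117.0 kcal/mol in the methoxycarbonyloxy member's case and -113.7 kcal/mol in the difluoromethyl member's: a difference of 3.3 kcal/mol, and the methoxycarbonyloxy member lies lower.

The methoxycarbonyloxy member's reaction energy in a conductor-like polarizable continuum model of acetonitrile amounts to -114.8 kcal/mol, the difluoromethyl member's to -112.9 kcal/mol: a difference of 1.9 kcal/mol, and the methoxycarbonyloxy member lies lower.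

On paper, the difluoromethyl member's reaction forwards and the methoxycarbonyloxy member's backwards add up to an exchange, whose energy is the difluoromethyl member's reaction energy less the methoxycarbonyloxy member's.

Putting the conductor-like model of acetonitrile in place of the gas phase shifts the methoxycarbonyloxy member's reaction energy by +2.2 kcal/mol and the difluoromethyl member's by +0.8 kcal/mol; the difference between the two changes by 1.4 kcal/mol, from +3.3 kcal/mol to +1.9 kcal/mol.

From 136 reactions of this class 114 pairs were formed and counted: signs aside, the median is 1.3 kcal/mol for a reaction energy's shift and 0.6 kcal/mol for a difference's change, and 1.2 kcal/mol bounds the change in eight pairs out of ten; ranking is possible in the gas phase for 87 pairs: in the conductor-like model of acetonitrile the ranking comes out the same in 80, opposite in none, too close to call in 7; this pair was itself counted.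

On a further pair from this class, take the difference in the conductor-like model of acetonitrile to be its value in the gas phase: within 1.2 kcal/mol of that value eight times out of ten; the ranking is kept in 80 of 87 ranked pairs; one reaction energy alone shifts by 1.3 kcal/mol in the median, at least double the 0.6 kcal/mol of a difference; agreement between the two settings is counted; the accuracy of the continuum model is a separate matter.

The rule, applied to this pair, misses by 1.4 kcal/mol, outside the 1.2 kcal/mol allowed; the methoxycarbonyloxy member stays the lower member, in the gas phase and in the conductor-like model of acetonitrile.

How often such an estimate holds was counted on some computed cases of the class; for further cases it may hold less often.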